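`C[C:4]1=[N+:1]([O-:6])CCC1.C/[CH:3]=[CH:9]/[N+](=O)[O-]>>C[C@:4]12CCC[N:1]1[O:6][C@@H:3](C)[C@@H:9]2[N+](=O)[O-]`

`C[C:4]1=[N+:1]([O-:6])CCC1.C/[CH:3]=[CH:9]/C=O>>C[C@@:4]12CCC[N:1]1[O:6][C@H:3](C)[C@H:9]2C=O`

Read from left to right, both reactions drawn here are of one class: each is a 1,3-dipolar cycloaddition of a nitrone to an alkene.

Both reactions start from the same nitrone, and that is the part a synthetic chemist can take as fixed. It is a five-membered ring of one nitrogen and four carbons, with a positive charge on the nitrogen and a negative charge on the oxygen attached to it. In the drawing, N1 carries O6 and is double-bonded to C4, and C4 carries a methyl group. The alkene partner has a C3-C9 double bond in both members, with a methyl group on C3. The one change is the group on C9: the nitro member has a nitro group there, and the formyl member has a formyl group. C9 gains a bond in the reaction, so the changed group stands directly on a reacting atom. In both members, C4-C9 forms and O6-C3 forms. C4-N1 drops to a single bond, and C9-C3 drops to a single bond. Each product is a bicycle, a pyrrolidine fused to an isoxazolidine, with two five-membered rings sharing one bond. The new ring runs through O6, N1, C4, C9 and C3, and the shared bond is C4-N1. The nitro or formyl group stays on C9.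

The two barriers have the same kind of zero: the separated molecules; electronic energy and the gas phase apply to every barrier here; gaps of 1.0 kcal/mol or less are left uncalled; the geometries come from B3LYP-D3(BJ)/def2-SVP for both levels.

At B3LYP-D3(BJ)/def2-SVP the barrier is 2.5 kcal/mol for the nitro member and 5.5 kcal/mol for the formyl member: the two lie 3.0 kcal/mol apart, and the nitro member has the lower barrier.

For the nitro member the barrier at ωB97M-V/def2-TZVP is 6.8 kcal/mol, for the formyl member it is 8.7 kcal/mol; between the two lies a gap of 1.9 kcal/mol, the nitro member being the lower.

Going from B3LYP-D3(BJ)/def2-SVP to ωB97M-V/def2-TZVP, the barrier of the nitro member moves by +4.3 kcal/mol, that of the formyl member by +3.2 kcal/mol; taken as the formyl member's barrier less the nitro member's, the gap is +3.0 kcal/mol at B3LYP-D3(BJ)/def2-SVP and +1.9 kcal/mol at ωB97M-V/def2-TZVP, a move of 1.1 kcal/mol.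

With 203 pairs of 275 reactions of this class counted, the median size of a barrier's move is 5.3 kcal/mol, that of a gap's move 0.6 kcal/mol; 1.1 kcal/mol or less is the move of eight gaps in ten; the order that is called at B3LYP-D3(BJ)/def2-SVP, in 133 pairs, stands at ωB97M-V/def2-TZVP in 106, is turned round in none and is too close to call in 27; this pair is one of those counted.

Should a further pair of this class come up, the estimate of the gap at ωB97M-V/def2-TZVP is the gap at B3LYP-D3(BJ)/def2-SVP, to within 1.1 kcal/mol in eight cases of ten; a barrier by itself moves by 5.3 kcal/mol in the median, at least twice as far as a gap (0.6 kcal/mol); these numbers leave aside how near either level comes to the truth.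

The gap of this pair moves by 1.1 kcal/mol, which lies within the 1.1 kcal/mol that covers eight cases of ten; and the order stands: the lower barrier is the nitro member's at B3LYP-D3(BJ)/def2-SVP and at ωB97M-V/def2-TZVP.

How often such an estimate holds was counted on some computed cases of the class; for further cases it may hold less often.

The members are compared by their exo transition states, and the endo ones are left out.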